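`C[C:3](=[O:7])[C@H:2](c1ccccn1)[SiH:8](C)C>>C/[C:3]([O:7][SiH:8](C)C)=[CH:2]\c1ccccn1`

`CC(=O)[CH:2]([C:3](C)=[O:7])[SiH:8](C)C>>CC(=O)/[CH:2]=[C:3](\C)[O:7][SiH:8](C)C`

Taken from left to right as drawn, the one reaction is a 1,3-shift of a silyl group from carbon to oxygen and so is the other.

The one change between the two structures is the group on C2: a 2-pyridyl ring in the 2-pyridyl member, an acetyl group in the acetyl member. The left-hand side of the 2-pyridyl member is a ketone: C3 carries a methyl group and a double bond to O7, and its neighbour C2 carries a hydrogen, the 2-pyridyl ring and a dimethylsilyl group bonded through Si8. The left-hand side of the acetyl member has an acetyl group at that place on C2, which therefore stands between two carbonyl carbons, C3 and the carbonyl carbon of the changed group. The right-hand side of each member is a silyl enol ether. It has a bond that the left-hand side lacks, Si8-O7, and the Si8-C2 bond is gone; C2-C3 rises to a double bond and C3-O7 drops to a single bond. The changed group sits directly on C2, an atom whose bonds change, on both sides of each reaction. The 2-pyridyl ring is joined to C2 through the ring carbon next to its nitrogen, and the acetyl group through its carbonyl carbon.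

Either member's reaction energy is a difference between the reactant and the product, each at its lowest located minimum: right-hand side less left-hand side; the four reaction energies are electronic energies, computed at B3LYP-D3(BJ)/def2-SVP; the structures of reactants and products were optimised once, in the gas phase, and both media use them; lower means more negative or less positive, and a lower member is named only where the two differ by more than 1.0 kcal/mol. For the reaction energy in the gas phase the calculation returns -9.7 kcal/mol for the 2-pyridyl member and -13.1 kcal/mol for the acetyl member; the two differ by 3.4 kcal/mol, with the acetyl member the lower. In a conductor-like polarizable continuum model of acetonitrile the reaction energy of the 2-pyridyl member is -8.5 kcal/mol and that of the acetyl member -11.4 kcal/mol; the acetyl member's reaction energy is the lower of the two, by 2.9 kcal/mol. Run the acetyl member's reaction forwards and the 2-pyridyl member's backwards, on paper: the energy of that exchange is the acetyl member's reaction energy less the 2-pyridyl member's. The shifts from the gas phase to the conductor-like model of acetonitrile are +1.2 kcal/mol (the 2-pyridyl member) and +1.7 kcal/mol (the acetyl member): the difference goes from -3.4 kcal/mol to -2.9 kcal/mol, a change of 0.5 kcal/mol. From 185 reactions of this class 196 pairs were formed and counted: a pair's difference changes by a median of 0.4 kcal/mol, against 1.9 kcal/mol for a reaction energy alone, both as sizes; in eight pairs out of ten the change is 0.7 kcal/mol or less; of 145 pairs with a lower member in the gas phase, that member is still the lower in the conductor-like model of acetonitrile in 135, the other one in none, and the call is too close in 10; this pair was itself counted. Looking ahead to the next pair of this class, the difference in the gas phase is kept as the estimate in the conductor-like model of acetonitrile, with 0.7 kcal/mol either way covering eight cases out of ten; in 135 of the 145 ranked pairs the lower member stays the same; the 0.4 kcal/mol of a difference compares with 1.9 kcal/mol for a reaction energy on its own: at least double; what is measured is the change of medium, not the error of the continuum model. Held against that rule, this pair's difference changes by 0.5 kcal/mol, within the rule's 0.7 kcal/mol; in the gas phase as in the conductor-like model of acetonitrile, the lower reaction energy belongs to the acetyl member.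

How often such an estimate holds was counted on some computed cases of the class; for further cases it may hold less often.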